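We begin with the ring of atoms in which the bonds change, and for that we need the whole step on the board: `FC(F)(F)[C@H:1]([CH:2]=[CH2:9])[C@@H:3](C(F)(F)F)[CH:4]=[CH2:7]>>FC(F)(F)/[CH:1]=[CH:2]/[CH2:9][CH2:7]/[CH:4]=[CH:3]\C(F)(F)F`. Let us walk along the reactant. C1 and C3 are joined to each other, and each carries a trifluoromethyl group. C1 also holds the alkene C2-C9, and C3 holds the alkene C4-C7. The two alkene ends, C9 and C7, are the atoms that meet: C9-C7 forms, and C1-C3 breaks. Meanwhile C2-C1 rises to a double bond and C9-C2 drops to a single bond. On the other arm, C3-C4 rises to a double bond and C4-C7 drops to a single bond. At the saddle point, then, the reacting atoms C1, C2, C9, C7, C4 and C3 form a ring of six atoms, and its shape is a chair.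

As drawn, from left to right, this step is a Cope rearrangement.

The saddle point and the minima on both sides are optimised at B3LYP-D3(BJ)/def2-SVP. On those same structures, B3LYP-D3(BJ)/def2-TZVP and ωB97M-V/def2-TZVP enter as single points. So we have three questions for the board. How high is the saddle point at each level? Where does the product lie at each level? And how far does each barrier stand from the one at the geometry's own level?

The setting, unless another is named: electronic energy, B3LYP-D3(BJ)/def2-SVP, the gas phase, with a barrier measured from the reactant at its lowest located minimum. We start from the level that supplied the structures, which gives a barrier that comes to 31.0 kcal/mol above the reactant at its lowest located minimum, in electronic energy at B3LYP-D3(BJ)/def2-SVP in the gas phase. Next on the board stands a barrier that comes to 31.2 kcal/mol above the reactant at its lowest located minimum, in electronic energy at B3LYP-D3(BJ)/def2-TZVP//B3LYP-D3(BJ)/def2-SVP in the gas phase. For the third level, the calculation finds a barrier that comes to 38.6 kcal/mol above the reactant at its lowest located minimum, in electronic energy at ωB97M-V/def2-TZVP//B3LYP-D3(BJ)/def2-SVP in the gas phase.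

Now the product, with the new bond between C9 and C7 in place. We write down a reaction energy that comes to -2.3 kcal/mol between the reactant and the product, each at its lowest located minimum, in electronic energy at B3LYP-D3(BJ)/def2-SVP in the gas phase. Beside it goes a reaction energy that comes to -3.8 kcal/mol between the reactant and the product, each at its lowest located minimum, in electronic energy at B3LYP-D3(BJ)/def2-TZVP//B3LYP-D3(BJ)/def2-SVP in the gas phase. The last entry in this column is a reaction energy that comes to -1.2 kcal/mol between the reactant and the product, each at its lowest located minimum, in electronic energy at ωB97M-V/def2-TZVP//B3LYP-D3(BJ)/def2-SVP in the gas phase.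

Back to the barriers, taking the levels in the same order, and now we want the distance from the geometry's own level. Set against B3LYP-D3(BJ)/def2-SVP, B3LYP-D3(BJ)/def2-TZVP//B3LYP-D3(BJ)/def2-SVP moves the barrier, counted from the reactant at its lowest located minimum, by 0.2 kcal/mol: the two values count as about the same; both barriers are in electronic energy in the gas phase. For the remaining level, we take the same measure: set against B3LYP-D3(BJ)/def2-SVP, ωB97M-V/def2-TZVP//B3LYP-D3(BJ)/def2-SVP raises the barrier, counted from the reactant at its lowest located minimum, by 7.6 kcal/mol; both barriers are in electronic energy in the gas phase.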